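We have two molecules on the board. The first is `C=C/[CH:8]=[N+:1](/C)[O-:3]`: C8 carries a vinyl group and is double-bonded to N1, and N1 carries a methyl group and O3. The second is `CO/[CH:4]=[CH:5]/C#N`: C4 carries a methoxy group, C5 carries a cyano group, and the two carbons share a double bond. The ends of the first molecule, C8 and O3, have to meet the two carbons of the second, and we can draw that in two ways. In one orientation C8-C4 forms and O3-C5 forms, and the cyano-bearing carbon ends up at oxygen. In the other C8-C5 forms and O3-C4 forms, and the cyano-bearing carbon ends up at carbon. Each orientation goes by two names, exo and endo, and that gives us four paths. With the cyano-bearing carbon at oxygen we draw the exo product `C=C[C@@H:8]1[C@@H:4](OC)[C@H:5](C#N)[O:3][N:1]1C` and the endo product `C=C[C@H:8]1[C@@H:4](OC)[C@H:5](C#N)[O:3][N:1]1C`. With the cyano-bearing carbon at carbon we draw the exo product `C=C[C@@H:8]1[C@H:5](C#N)[C@@H:4](OC)[O:3][N:1]1C` and the endo product `C=C[C@H:8]1[C@H:5](C#N)[C@@H:4](OC)[O:3][N:1]1C`. On every path C8-N1 drops to a single bond. C4-C5 drops to a single bond as well. On every path the reacting atoms form a ring of five atoms at the transition state.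

Let us bring in a blind forecast at this point. The forecaster reasoned that the methoxy group and the cyano group would polarize the alkene. It reasoned that C5 would be the nucleophilic carbon and C4 the electrophilic one. The forecaster thought that O3 would act as the nucleophilic end of the dipole and C8 as the electrophilic end. The forecaster expected that the best match would pair O3 with C4 and C8 with C5. The reverse pairing should cost more, and the forecaster argued that it would also bring the methoxy group close to the vinyl group. The forecaster judged that exo should lie below endo in each regiochemical pair, because the exo arrangement should be the more relaxed one. The forecaster expected that the endo path with the cyano-bearing carbon at oxygen would be the worst of the four.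

Here the level is ωB97M-V/def2-TZVP//B3LYP-D3(BJ)/def2-SVP in the gas phase, energies are told in electronic energy and a barrier is measured from the separated molecules, save where something else is named. The blind forecast that the barriers would rise in the order the exo cyano-bearing carbon at carbon path, the endo cyano-bearing carbon at carbon path, the exo cyano-bearing carbon at oxygen path and the endo cyano-bearing carbon at oxygen path does not hold: in rising order of the barrier in electronic energy above the separated molecules at ωB97M-V/def2-TZVP//B3LYP-D3(BJ)/def2-SVP in the gas phase: the endo cyano-bearing carbon at carbon path, 9.8 kcal/mol; the exo cyano-bearing carbon at carbon path, 11.9 kcal/mol; the exo cyano-bearing carbon at oxygen path, 19.7 kcal/mol; the endo cyano-bearing carbon at oxygen path, 23.5 kcal/mol.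

Let us walk up to each transition state. The bond orders are of Wiberg's kind, in the IAO basis and the charges are IAO charges, at B3LYP-D3(BJ)/def2-SVP. The transition state is central in all four paths. We take the paths in turn, and on average the two forming bonds stand at 46% of their change in bond order at the transition state of the exo cyano-bearing carbon at oxygen path, while on average the two forming bonds stand at 43% of their change in bond order at the transition state of the endo cyano-bearing carbon at carbon path. Moving across the board, on average the two forming bonds stand at 44% of their change in bond order at the transition state of the exo cyano-bearing carbon at carbon path, while on average the two forming bonds stand at 49% of their change in bond order at the transition state of the endo cyano-bearing carbon at oxygen path. In rising order of the synchronicity at the transition state: the exo cyano-bearing carbon at carbon path, 0.81, and the exo cyano-bearing carbon at oxygen path, 0.84, about the same; the endo cyano-bearing carbon at oxygen path, 0.90, and the endo cyano-bearing carbon at carbon path, 0.93, about the same.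

Now the endo and exo question for the orientation with the cyano-bearing carbon at carbon. The endo cyano-bearing carbon at carbon path is favoured over the exo cyano-bearing carbon at carbon path, of the paths computed. In the calculation the barrier in electronic energy above the separated molecules at ωB97M-V/def2-TZVP//B3LYP-D3(BJ)/def2-SVP in the gas phase of the endo cyano-bearing carbon at carbon path lies 2.1 kcal/mol below that of the exo cyano-bearing carbon at carbon path. Across the two orientations, the barrier in electronic energy above the separated molecules at ωB97M-V/def2-TZVP//B3LYP-D3(BJ)/def2-SVP in the gas phase of the endo cyano-bearing carbon at carbon path lies 9.9 kcal/mol below that of the exo cyano-bearing carbon at oxygen path. The four paths span a range of 13.7 kcal/mol between the lowest and the highest value of the barrier in electronic energy above the separated molecules at ωB97M-V/def2-TZVP//B3LYP-D3(BJ)/def2-SVP in the gas phase in the series.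

What sets these transition states apart? We begin with the two alkene carbons, C4 and C5, and we write down a charge of 0.06 e on C4 at the transition state of the exo cyano-bearing carbon at oxygen path and a charge of -0.16 e on C5. Next stand a charge of 0.18 e on C4 at the transition state of the endo cyano-bearing carbon at carbon path and a charge of -0.28 e on C5. Then come a charge of 0.19 e on C4 at the transition state of the exo cyano-bearing carbon at carbon path and a charge of -0.29 e on C5. Beside them go a charge of 0.05 e on C4 at the transition state of the endo cyano-bearing carbon at oxygen path and a charge of -0.16 e on C5.

Now the charge on C8. In rising order of the charge on C8 at the transition state: the endo cyano-bearing carbon at oxygen path, -0.05 e, and the exo cyano-bearing carbon at oxygen path, -0.05 e, about the same; the endo cyano-bearing carbon at carbon path, 0.00 e, and the exo cyano-bearing carbon at carbon path, 0.00 e, about the same. Does that charge go along with the barrier here? Among the four paths, in every pair that differs in both, the lower barrier in electronic energy above the separated molecules at ωB97M-V/def2-TZVP//B3LYP-D3(BJ)/def2-SVP in the gas phase goes with the more positive charge on C8 at the transition state; in two further pairs the barrier differs though that charge does not. Now the charge on O3. In rising order of the charge on O3 at the transition state: the endo cyano-bearing carbon at carbon path, -0.44 e, and the exo cyano-bearing carbon at carbon path, -0.42 e, about the same; the exo cyano-bearing carbon at oxygen path, -0.38 e, and the endo cyano-bearing carbon at oxygen path, -0.37 e, about the same. Does the charge on O3 go along with the barrier here? Among the four paths, in every pair that differs in both, the lower barrier in electronic energy above the separated molecules at ωB97M-V/def2-TZVP//B3LYP-D3(BJ)/def2-SVP in the gas phase goes with the more negative charge on O3 at the transition state; in two further pairs the barrier differs though that charge does not. Now the reaction energies. In rising order of the reaction energy in electronic energy between the separate, relaxed molecules of the two sides at ωB97M-V/def2-TZVP//B3LYP-D3(BJ)/def2-SVP in the gas phase: the endo cyano-bearing carbon at carbon path, -30.8 kcal/mol; the exo cyano-bearing carbon at carbon path, -29.1 kcal/mol; the exo cyano-bearing carbon at oxygen path, -21.3 kcal/mol; the endo cyano-bearing carbon at oxygen path, -17.9 kcal/mol. Does the reaction energy go along with the barrier here? Among the four paths, the reaction energy between the separate, relaxed molecules of the two sides rises with the barrier in electronic energy above the separated molecules at ωB97M-V/def2-TZVP//B3LYP-D3(BJ)/def2-SVP in the gas phase.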